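`C=[C-:2]/[N+:3](=[N:4]/C)[CH3:6]`

C6-C2 has to form and C6-N3 has to break, in this reaction: `C=[C-:2]/[N+:3](=[N:4]/C)[CH3:6]>>C=[C:2](/[N:3]=[N:4]/C)[CH3:6]`. This step is classed by the bonds that change in it: a carbon-carbon bond forms and a carbon-nitrogen bond breaks; the other members are steps that start from one molecule, taken from a public data set and computed anew, that share this pattern. The sorting looks at the changing bonds and at which of them share an atom, at nothing beyond in the molecule; the members hold up to 10 non-hydrogen atoms. 

Take the starting molecule as a synthetic chemist would draw it on a page: a short open chain with two formal charges on neighbouring atoms. C2 holds the negative charge. It is a vinyl carbon with no hydrogen on it, double-bonded to a methylene end and singly bonded to N3. N3 holds the positive charge and has three neighbours: C2, the methyl carbon C6, and N4, joined to it by a double bond. N4 carries a second methyl group of its own. C2 and C6 are both attached to N3, so the two carbons that have to be joined already share a neighbour. The step needs no partner and no reagent: the methyl group C6 changes its point of attachment from N3 to C2. New in the product is the methyl group on C2, which now bears that methyl, the methylene end and N3 and has lost its charge. N3, uncharged as well, is left with two neighbours, and the molecule is a neutral azo compound with an isopropenyl group on one nitrogen.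

In this class one molecule passes through the saddle point; its barriers here are measured from the minimum at the reactant end of the path, at B3LYP-D3(BJ)/def2-SVP, on that level's own geometries and harmonic frequencies, the gas ideal at 1 atm, 298.15 K. Zero-point energy, thermal enthalpy and entropy all change on the way up; the first two changes, and minus the temperature times the third, make the electronic barrier a free energy of activation. In free energy the barrier of this step reads 34.4 kcal/mol, in electronic energy 38.4 kcal/mol: they differ by the correction, -4.0 kcal/mol. One molecule keeps its translation and nearly all its rotation: the entropy term alone comes to -1.1 kcal/mol. 135 of this class's steps give a median correction of -1.6 kcal/mol; their middle four fifths span -3.1 kcal/mol to -0.2 kcal/mol; the step told here lies under that range. On a further step of the class take 1.6 kcal/mol off the electronic barrier and keep a margin of 1.5 kcal/mol: that held in at least four of five counted steps. Applied here the rule yields 36.8 kcal/mol, the calculation 34.4 kcal/mol; that leaves 2.4 kcal/mol, which is outside the margin.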